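A: What happens when this substrate meets the trimethylthiazolylidene with methanol beside them?

B: Which two atoms have to meet, and how close are they at the transition state? Begin with the step as drawn: `O[C@H]1[C@H]([C@H](n2c([CH:7]=[O:6])ccc2)O[C@@H]1CO)O.CC1N(C)[C:2]SC=1C.CO>>s1[c:2]([n+](C)c(c1C)C)[C@H:7](c1n(ccc1)[C@H]1[C@H](O)[C@@H]([C@@H](CO)O1)O)[O-:6].CO`

What happens here is an addition of an N-heterocyclic carbene to an aldehyde, with methanol beside the oxygen.

Now read the structures. In the substrate, C7 is the aldehyde carbon, double-bonded to O6 and carrying one hydrogen. It stands on a five-membered ring with one nitrogen, on the carbon next to that nitrogen, and the nitrogen bears the sugar ring with its hydroxyl groups. In the trimethylthiazolylidene, C2 sits between sulfur and nitrogen in a five-membered ring and bears only these two ring neighbours. That nitrogen carries a methyl group, and the remaining ring carbons each carry one as well. In the product, C2 and C7 are bonded, O6 carries a negative charge and the nitrogen next to C2 carries a positive charge. The methanol appears unchanged on both sides.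

So C7-C2 forms, and O6-C7 turns into a single bond. How long is the new bond at the transition state, and what has become of the carbon-oxygen double bond there?

One definition comes in here: bond orders are Wiberg values, from GFN2-xTB. The optimised transition state has a C7-C2 distance of 2.10 Å at the saddle, with C7-C2 with a bond order of 0.35. The aldehyde bond in this structure appears as O6-C7 with a bond order of 1.53. For comparison, the calculation finds C7-C2 measuring 1.53 Å at the path's end.

How large is the barrier, and where does the step finish?

Energies and structures come from the neural network potential OrbMol v2. The potential was fitted to ωB97M-V/def2-TZVPD. A small network taught on like steps at the potential's target DFT level adjusted the electronic energies and left the geometries unchanged. Barriers count from the reactant-side minimum, in gas-phase electronic energy; at the reactant end the molecules form a single complex. The computation finds a 7.3 kcal/mol barrier. For the step as a whole, there is a reaction energy that comes to -6.6 kcal/mol from the first minimum to the last, with the products still together as one complex. The barrier counts from a single conformer and arrangement of the partners, and a lower one may exist. A hydrogen bond that is not drawn joins a hydroxyl hydrogen of the methanol to O6 at all three points.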